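Start with what the forecaster could see: the two structures, the bonds that change, the level of theory, the medium and the question asked. What it could not see was any number of the calculation. You are in the same seat for the moment, so look at the step: `C[B:5](C)[C@H:7]1[CH:6]=[CH:8][C:4](c2ccccc2)=[CH:3]1>>C[B:5](C)[C@@H:6]1[CH:7]=[CH:3][C:4](c2ccccc2)=[CH:8]1`.

What can you read off the drawing? The ring has five carbons. On the left, B5 is bound to C7, which also carries a hydrogen, and the double bonds are C6-C8 and C4-C3. On the right, B5 is bound to C6, and the double bonds are C7-C3 and C8-C4. The phenyl group stands on C4 on both sides. So B5-C7 breaks and B5-C6 forms, while C6-C8 and C4-C3 drop to single bonds and C7-C3 and C8-C4 rise to double bonds.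

The step drawn here, read from left to right, is a [1,5]-sigmatropic shift of a boryl group around a cyclopentadiene ring.

The two sides of this step are mirror images of one molecule, which a drawing without stereo marks does not show: the step is degenerate.

What did the forecaster make of these structures? The forecaster reasoned that the phenyl group would stay two positions away from boron at both ends, and that the two ends would match in energy. That should put the transition state exactly midway, neither early nor late. Boron should then bridge C6 and C7 evenly. The forecaster argued that the empty p orbital on boron would make the migration easy. Electron density from the ring should flow into that orbital as B5-C7 stretches. The forecaster judged that the two methyl groups would raise the barrier a little, and that the phenyl group would change it only marginally. The barrier should therefore be that of an easy migration. Both boron-carbon distances at the transition state should be equal, and each should be stretched beyond a normal single bond.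

Now to the calculation. Is there a saddle point between the two ends? The optimised structure has a single imaginary frequency of 290i cm-1.

How long are the bonds to boron? Begin on the left of the drawing, where the calculation has B5-C7 at 1.62 Å at the reactant end of the path. At the saddle point you meet B5-C7 at 1.79 Å at the transition state. The forecast of 1.92 Å for B5-C7 was 0.13 Å too long, which counts as a hit. The bond to the other carbon shows B5-C6 at 1.79 Å. The forecast of 1.92 Å for B5-C6 was 0.13 Å too long, which counts as a hit. Follow the path on to the right of the drawing and you reach B5-C6 at 1.61 Å at the product end of the path.

Lengths are one measure, and bond orders are another: by bond order is meant the Wiberg bond order in the IAO basis, by charge the IAO charge, at B3LYP-D3(BJ)/def2-SVP. The saddle point has B5-C6 with a bond order of 0.52 at the transition state and B5-C7 with a bond order of 0.52. In the ring stand C7-C3 with a bond order of 1.30 and C6-C8 with a bond order of 1.30. The other pair is C8-C4 with a bond order of 1.39 and C4-C3 with a bond order of 1.39.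

How far have the two bonds to boron come? B5-C6 has covered 54% of the way to its product bond order, and B5-C7 has covered 46% of the way to its product bond order. On average the two forming and breaking bonds stand at 50% of their change in bond order. And the motion across the saddle point? B5-C6 makes up 51% of the stretching of the two forming and breaking bonds in the imaginary mode, and B5-C7 makes up 49% of the stretching of the two forming and breaking bonds in the imaginary mode. Where on the path does the transition state stand, then? The blind forecast that the transition state would be central holds: the transition state is central.

What about the charges? Take each atom at two points of the path. Boron has 0.35 e on B5 at the reactant end of the path, and the saddle point has 0.29 e on B5 at the transition state. The carbon that boron leaves shows -0.23 e on C7 at the reactant end of the path, and then -0.19 e on C7 at the transition state. The carbon that boron reaches shows -0.14 e on C6 at the reactant end of the path, and then -0.19 e on C6 at the transition state.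

How high is the climb? For the energies, unless something else is named, an energy here is an electronic energy at ωB97M-V/def2-TZVP on geometries from B3LYP-D3(BJ)/def2-SVP in the gas phase, and a barrier is counted from the minimum at the reactant end of the path. The computed step comes with a 0.1 kcal/mol reaction energy in electronic energy between the minima at the two ends of the path at ωB97M-V/def2-TZVP//B3LYP-D3(BJ)/def2-SVP in the gas phase. In the calculation the climb comes out as a barrier of 3.7 kcal/mol in electronic energy above the minimum at the reactant end of the path at ωB97M-V/def2-TZVP//B3LYP-D3(BJ)/def2-SVP in the gas phase. The blind forecast of 12.0 kcal/mol for the barrier in electronic energy above the minimum at the reactant end of the path at ωB97M-V/def2-TZVP//B3LYP-D3(BJ)/def2-SVP in the gas phase was 8.3 kcal/mol too high.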